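`C[C:3]#[C:5]C.c1coc([S:8][OH:6])c1`

The bonds to be made and broken, C3-H6, C5-S8 and O6-H6, are read from the labelled reaction `C[C:3]#[C:5]C.c1coc([S:8][OH:6])c1>>C/[CH:3]=[C:5](\C)[S@@:8](c1ccco1)=[O:6]`. The step drawn here, read from left to right, is a syn addition of a sulfenic acid to an alkyne over five centres, giving the vinyl sulfoxide. The alkyne `C[C:3]#[C:5]C` is a symmetric molecule: its triple bond joins C3 and C5, and each of these carbons bears one methyl group. In the sulfenic acid `[OH:6][S:8]c1ccco1`, S8 is bonded to a furan ring, at the ring carbon next to the ring oxygen, and to O6, which carries H6. Two bonds form and one breaks. O6-H6 breaks, C3-H6 forms at one alkyne carbon, and C5-S8 forms at the other. S8-O6, a single bond in the acid, rises to a double bond. C3-C5, triple in the alkyne, is a double bond in the product `C/[CH:3]=[C:5](\C)[S@:8](=[O:6])c1ccco1`. There C3 bears the former H6 and a methyl group, C5 bears S8 and a methyl group, and H6 and S8 stand cis across the double bond. S8, now a stereocentre, bears the furan ring and O6. Geometries from B3LYP-D3(BJ)/def2-SVP; on them electronic energies in the gas phase, barriers from the separated molecules. Between M06-2X/def2-TZVP and ωB97M-V/def2-TZVP this step's barrier moves by -0.9 kcal/mol: from 21.5 kcal/mol to 20.6 kcal/mol. The moves of 338 steps computed alike in its class have the median -0.6 kcal/mol; eight of ten are found in the span from -1.1 kcal/mol to -0.3 kcal/mol: this step lies inside that span. For a next step computed alike expect the barrier at ωB97M-V/def2-TZVP within 0.5 kcal/mol of its barrier at M06-2X/def2-TZVP plus the class's median: it held in eight of ten or more of these steps. With nothing added this step's barriers at M06-2X/def2-TZVP and at ωB97M-V/def2-TZVP lie 0.9 kcal/mol apart; adding the median gives 20.9 kcal/mol and leaves 0.3 kcal/mol: within the allowance. The 338 steps counted include this step.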